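`CC(=O)[C:2]1=[CH:9][CH2:8][O:4][C:6](=O)[CH2:3]1`

Two bonds have to break here: C3-C6 and C8-O4. Around them, C3-C2 rises to a double bond, C9-C8 rises to a double bond, O4-C6 rises to a double bond, and C2-C9 drops to a single bond. You start from one molecule, `CC(=O)C1=CCOC(=O)C1`, with its six-membered ring, and you end with two, the open-chain diene `C=CC(=C)C(C)=O` and carbon dioxide, `O=C=O`.

So what is the barrier of this step? Which kind of energy do you quote? Does the level of theory move the number? Does a solvent?

Start with the convention: barriers are counted from the reactant at its lowest located minimum; unless something else is named they are given in electronic energy, in the gas phase, at ωB97M-V/def2-TZVP//B3LYP-D3(BJ)/def2-SVP. On that footing the calculation arrives at a 47.4 kcal/mol barrier in electronic energy above the reactant at its lowest located minimum at ωB97M-V/def2-TZVP//B3LYP-D3(BJ)/def2-SVP in the gas phase.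

Now walk through the kinds of energy. Add the zero-point energy and you have a 45.2 kcal/mol barrier in electronic energy with zero-point energy above the reactant at its lowest located minimum at ωB97M-V/def2-TZVP//B3LYP-D3(BJ)/def2-SVP in the gas phase. Enthalpy comes next, with a 45.1 kcal/mol barrier in enthalpy above the reactant at its lowest located minimum at ωB97M-V/def2-TZVP//B3LYP-D3(BJ)/def2-SVP in the gas phase.

What is the free energy of activation? It is the height of the saddle point over the reactant in the quantity that enters the rate of the step.

The harmonic treatment gives a 46.0 kcal/mol barrier in free energy (harmonic, 1 atm) above the reactant at its lowest located minimum at ωB97M-V/def2-TZVP//B3LYP-D3(BJ)/def2-SVP in the gas phase. Change the standard state and you read a 46.0 kcal/mol barrier in free energy (harmonic, 1 M) above the reactant at its lowest located minimum at ωB97M-V/def2-TZVP//B3LYP-D3(BJ)/def2-SVP in the gas phase. Treat the low modes after Grimme and the figure is a 45.7 kcal/mol barrier in free energy (low modes after Grimme, 1 atm) above the reactant at its lowest located minimum at ωB97M-V/def2-TZVP//B3LYP-D3(BJ)/def2-SVP in the gas phase. With that treatment and the other standard state, you have a 45.7 kcal/mol barrier in free energy (low modes after Grimme, 1 M) above the reactant at its lowest located minimum at ωB97M-V/def2-TZVP//B3LYP-D3(BJ)/def2-SVP in the gas phase.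

Now keep the geometries and change the level. What does each one give? The barrier in electronic energy above the reactant at its lowest located minimum in the gas phase, always with the saddle point and the minima on both sides as optimised at B3LYP-D3(BJ)/def2-SVP, comes to 41.7 kcal/mol at B3LYP-D3(BJ)/def2-SVP, 40.3 kcal/mol at B3LYP-D3(BJ)/6-31G(d), 50.2 kcal/mol at M06-2X/6-31G(d), 46.6 kcal/mol at ωB97X-D/def2-TZVP and 47.4 kcal/mol at ωB97M-V/def2-TZVP. Take the shifts one at a time. Set against B3LYP-D3(BJ)/def2-SVP, B3LYP-D3(BJ)/6-31G(d)//B3LYP-D3(BJ)/def2-SVP lowers the barrier, counted from the reactant at its lowest located minimum, by 1.3 kcal/mol, both in electronic energy in the gas phase. Next, set against B3LYP-D3(BJ)/def2-SVP, M06-2X/6-31G(d)//B3LYP-D3(BJ)/def2-SVP raises the barrier, counted from the reactant at its lowest located minimum, by 8.5 kcal/mol, both in electronic energy in the gas phase. And set against B3LYP-D3(BJ)/def2-SVP, ωB97X-D/def2-TZVP//B3LYP-D3(BJ)/def2-SVP raises the barrier, counted from the reactant at its lowest located minimum, by 5.0 kcal/mol, both in electronic energy in the gas phase.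

Finally, the continuum solvents, one at a time. Going from the gas phase to a conductor-like polarizable continuum model of acetonitrile at B3LYP-D3(BJ)/def2-SVP, in electronic energy, moves the barrier, counted from the reactant at its lowest located minimum, by 0.1 kcal/mol, which counts as about the same. With the second model, going from the gas phase to the SMD (solvation model based on density) continuum model of acetonitrile at B3LYP-D3(BJ)/def2-SVP, in electronic energy, moves the barrier, counted from the reactant at its lowest located minimum, by 0.1 kcal/mol, which counts as about the same. Then the second solvent. Going from the gas phase to a conductor-like polarizable continuum model of toluene at B3LYP-D3(BJ)/def2-SVP, in electronic energy, moves the barrier, counted from the reactant at its lowest located minimum, by 0.1 kcal/mol, which counts as about the same. And going from the gas phase to the SMD (solvation model based on density) continuum model of toluene at B3LYP-D3(BJ)/def2-SVP, in electronic energy, moves the barrier, counted from the reactant at its lowest located minimum, by 0.3 kcal/mol, which counts as about the same.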